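`C/[N:5]=[N+:7](\C)[N-:1]c1c(F)c(F)c(F)c(F)c1F.Cl[C:4]#[CH:2]>>C[N:5]1[N:7](C)[N:1](c2c(F)c(F)c(F)c(F)c2F)[CH:2]=[C:4]1Cl`

`C/[N:5]=[N+:7](\C)[N-:1]c1cc(F)cc(F)c1.Cl[C:4]#[CH:2]>>C[N:5]1[N:7](C)[N:1](c2cc(F)cc(F)c2)[CH:2]=[C:4]1Cl`

As drawn, from left to right, either reaction is a 1,3-dipolar cycloaddition of an azimine to an alkyne.

Same in both the pentafluorophenyl member and the 3,5-difluorophenyl member: the alkyne is chloroacetylene, with chlorine on C4 and hydrogen on C2, and its partner is an azimine, a chain of three nitrogens running N5, N7, N1. N5 carries a methyl and is double-bonded to N7. N7 carries the second methyl and the formal plus charge. N1 carries the formal minus charge and an aryl ring.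

Bonds, for both: N5-C4 forms and N1-C2 forms, so the two alkyne carbons bridge the ends of the nitrogen chain. Nothing breaks as drawn. N5-N7 drops to a single bond, and C4-C2 drops from a triple to a double bond.

The one thing changed is the aryl group on N1, an atom that gains a bond, to C2. In the pentafluorophenyl member, all five remaining ring carbons carry fluorine. In the 3,5-difluorophenyl member, the two carbons meta to the one bonded to N1 carry fluorine and the other three carry hydrogen. Either way the fluorines sit on the ring, none on a reacting atom.

Each product is a ring of five atoms, N5, N7, N1, C2, C4, with no formal charges drawn. Methyls stay on N5 and N7, chlorine on C4, hydrogen on C2, and the ring's one double bond lies between C2 and C4. The aryl group stays on N1.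

No lower barrier is named where the two lie within 1.0 kcal/mol; the energies in both media rest on the geometries optimised in the gas phase; both members' barriers are counted from the separated molecules; the numbers compared are electronic energies at B3LYP-D3(BJ)/def2-SVP.

In the gas phase the barrier is 9.4 kcal/mol for the pentafluorophenyl member and 11.5 kcal/mol for the 3,5-difluorophenyl member; the gap is 2.1 kcal/mol, and the lower barrier is the pentafluorophenyl member's.

In a conductor-like polarizable continuum model of toluene one finds a barrier of 11.4 kcal/mol for the pentafluorophenyl member and of 12.8 kcal/mol for the 3,5-difluorophenyl member, a gap of 1.4 kcal/mol with the pentafluorophenyl member as the lower.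

With the change of medium the pentafluorophenyl member's barrier moves by +2.0 kcal/mol and the 3,5-difluorophenyl member's by +1.3 kcal/mol: the gap (the 3,5-difluorophenyl member's barrier less the pentafluorophenyl member's) goes from +2.1 kcal/mol to +1.4 kcal/mol and so moves by 0.7 kcal/mol.

Across 532 counted pairs of 359 reactions in this class, a barrier's move has a median size of 2.0 kcal/mol, a gap's move one of 0.6 kcal/mol, and eight of ten gaps move by no more than 1.2 kcal/mol; of the 355 pairs whose gap is called in the gas phase, the order is kept in the conductor-like model of toluene by 325, turned round by 2 and too close to call for 28; this pair is among those counted.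

With a further pair of the class in view, take the gap in the gas phase as the estimate of the gap in the conductor-like model of toluene, usually to within 1.2 kcal/mol; against a gap's 0.6 kcal/mol, a barrier's own median move is 2.0 kcal/mol: twice as much or more; the 1.2 kcal/mol comes from the spread of the gaps' moves and holds nothing of the error of the continuum model.

For this pair the gap's move is 0.7 kcal/mol: within the 1.2 kcal/mol of eight in ten; the pentafluorophenyl member has the lower barrier in the gas phase and in the conductor-like model of toluene alike: the order holds.

How often such an estimate holds was counted on some computed cases of the class; for further cases it may hold less often.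

On the same geometries the more reliable ωB97M-V/def2-TZVP gives gas-phase barriers of 16.0 kcal/mol for the pentafluorophenyl member and 15.3 kcal/mol for the 3,5-difluorophenyl member. By those values the two barriers are too close to rank. In toluene, by the same solvent shifts as above, they become 18.0 kcal/mol for the pentafluorophenyl member and 16.6 kcal/mol for the 3,5-difluorophenyl member, so there the 3,5-difluorophenyl member has the lower barrier, the reverse of the order found above.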